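The groups around the reacting atoms can be read straight off the drawing: `[CH3:6][OH:3].C/[N:8]=[CH:7]/c1ccoc1>>[CH2:6]=[O:3].C[NH:8][CH2:7]c1ccoc1`. The step drawn here, read from left to right, is an uncatalysed transfer of two hydrogens from an alcohol to an imine. The alcohol `[CH3:6][OH:3]` is methanol: C6 carries O3 and three hydrogens, one of them H6, and O3 carries H3. The imine `C/[N:8]=[CH:7]/c1ccoc1` has its double bond between C7 and N8. N8 carries a methyl group and no hydrogen. C7 carries one hydrogen and a five-membered furan ring, joined through a ring carbon with one further carbon between it and the ring oxygen. Two bonds to hydrogen break and two form. H6 passes from carbon to carbon: H6-C6 breaks and H6-C7 forms. H3 passes from oxygen to nitrogen: O3-H3 breaks and H3-N8 forms. C6-O3 rises to a double bond, and the alcohol has become formaldehyde, `[CH2:6]=[O:3]`. C7-N8 drops to a single bond, and the imine has become the secondary amine `C[NH:8][CH2:7]c1ccoc1`, with C7 now a methylene group between the furan ring and N8, and N8 bearing the former H3 beside its methyl group. The geometries come from B3LYP-D3(BJ)/def2-SVP; the barriers, electronic energies in the gas phase, count from the separated molecules. At B3LYP-D3(BJ)/def2-SVP this step's barrier is 21.6 kcal/mol, at ωB97M-V/def2-TZVP 31.7 kcal/mol: a move by +10.1 kcal/mol. That move has a median of +10.8 kcal/mol in its class (92 steps computed alike) and runs from +10.2 kcal/mol to +11.9 kcal/mol in eight of ten: this step lies under the lower end of that span. For a next step of this class computed alike, add the class's median to its barrier at B3LYP-D3(BJ)/def2-SVP and allow 1.1 kcal/mol either way for the barrier at ωB97M-V/def2-TZVP: of the steps counted, eight of ten or more bear that out. With nothing added this step's barrier at B3LYP-D3(BJ)/def2-SVP lies 10.1 kcal/mol from the one at ωB97M-V/def2-TZVP; the class's median brings it to 32.4 kcal/mol, which is 0.7 kcal/mol off: within the allowance; that allowance is the span's longer side from the median: a step can lie beyond the end nearer the median and within the allowance. This step is itself among the 92 steps counted.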